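`c1cc(-c2ccoc2)[n:1][c:4]([N:6]=[N+:7]=[N-:3])c1>>c1cc(-c2ccoc2)[n:1]2[n:3][n:7][n:6][c:4]2c1`

`CCOc1ccc[c:4]([N:6]=[N+:7]=[N-:3])[n:1]1>>CCOc1ccc[c:4]2[n:6][n:7][n:3][n:1]12`

Each of the two reactions drawn here, read from left to right, is an azide-tetrazole ring closure.

Both reactions start from the same core, a six-membered pyridine ring that carries an azide group on C4, the ring carbon bonded to the ring nitrogen N1. The azide chain runs from N6, which is attached to C4, through the central N7 to the terminal N3; as drawn, N7 bears a formal positive charge and N3 a formal negative charge. In each reaction one new bond forms, N1-N3, and it closes a five-membered ring of N1, N3, N7, N6 and C4. No bond breaks as drawn, and the product carries no formal charges. The one group that differs stands on the other ring carbon bonded to N1. In the 3-furyl member it is a furan ring, joined through a ring carbon that is not bonded to the furan oxygen; in the ethoxy member it is an ethyl chain, joined through oxygen. Either group therefore sits next to N1, an atom that receives the new bond, and on a carbon that itself forms and breaks no bond. Each product is a tetrazole ring fused to the six-membered ring, the two rings sharing the bond between N1 and C4.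

All barriers here come from one level, B3LYP-D3(BJ)/def2-SVP, in the gas phase; both members' barriers are counted from the reactant at its lowest located minimum; gaps of 1.0 kcal/mol or less are left uncalled; one set of geometries, from B3LYP-D3(BJ)/def2-SVP, serves both kinds of energy, and the harmonic frequencies come from there too; a free energy here means 298.15 K and an ideal gas at 1 atm for every molecule. In electronic energy, the 3-furyl member has a barrier of 19.6 kcal/mol and the ethoxy member one of 23.4 kcal/mol; the 3-furyl member's is the lower by 3.8 kcal/mol. The 3-furyl member's barrier stands at 20.1 kcal/mol and the ethoxy member's at 23.9 kcal/mol in free energy; the gap is 3.8 kcal/mol, and the lower barrier is the 3-furyl member's. The 3-furyl member's barrier moves by +0.5 kcal/mol from electronic energy to free energy, the ethoxy member's by +0.5 kcal/mol; the gap, the ethoxy member's barrier less the 3-furyl member's, stays at +3.8 kcal/mol: unchanged to the tenth. For the 447 pairs counted in this class, which 391 reactions make up, the sizes of the moves have these medians: 0.3 kcal/mol for a barrier, 0.1 kcal/mol for a gap; for eight of ten gaps the move is 0.3 kcal/mol or less; taken over the 86 pairs whose gap is called in electronic energy: the same order in free energy in 83, the other order in none, too close to call in 3; this pair is among those counted. With a further pair of the class in view, the gap in electronic energy stands for the gap in free energy, give or take 0.3 kcal/mol in eight cases of ten; a barrier by itself moves by 0.3 kcal/mol in the median, at least twice as far as a gap (0.1 kcal/mol); the 0.3 kcal/mol comes from the spread of the gaps' moves and says nothing of the error of the harmonic treatment. For this pair the gap's move is 0.0 kcal/mol: within the 0.3 kcal/mol that covers eight cases of ten; the pair's order holds: the 3-furyl member has the lower barrier in electronic energy and in free energy.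

How often such an estimate holds was counted on some computed cases of the class; for further cases it may hold less often.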